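`C[Si:9](C)(C)[CH2:5][C:7](Oc1ccccc1)=[O:3]>>C[Si:9](C)(C)[O:3][C:7](Oc1ccccc1)=[CH2:5]`

`C[Si:9](C)(C)[CH2:5][C:7](C1CC1)=[O:3]>>C[Si:9](C)(C)[O:3][C:7](C1CC1)=[CH2:5]`

Each of the two reactions drawn here, read from left to right, is a 1,3-shift of a silyl group from carbon to oxygen.

What stays the same in both reactions is the reacting chain: silicon atom Si9 carries three methyl groups and is bonded to the methylene carbon C5, C5 is bonded to the carbonyl carbon C7, and C7 is double-bonded to the oxygen O3. The reactant of the phenoxy member is the phenyl ester of trimethylsilylacetic acid, and that of the cyclopropyl member is a ketone with a trimethylsilylmethyl group on one side of the carbonyl carbon and a cyclopropyl group on the other. In each reaction the Si9-O3 bond forms and the Si9-C5 bond breaks, C5-C7 rises to a double bond, and C7-O3 drops to a single bond. The one group that is changed sits on C7, the atom next to both C5 and O3: the phenoxy member has a phenoxy group there, joined through its oxygen atom, and the cyclopropyl member has a cyclopropyl group, joined through a ring carbon. C7 neither gains nor loses a neighbour. The product of the phenoxy member is a silyl ketene acetal, and that of the cyclopropyl member is a silyl enol ether; each has a terminal methylene at C5 and a trimethylsilyl group on O3.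

All barriers here are electronic energies in the gas phase; the geometries come from B3LYP-D3(BJ)/def2-SVP for both levels; a gap is called only where it is larger than 1.0 kcal/mol; the zero of both barriers is the reactant at its lowest located minimum.

At M06-2X/def2-TZVP one finds a barrier of 37.4 kcal/mol for the phenoxy member and of 31.2 kcal/mol for the cyclopropyl member; the gap is 6.2 kcal/mol, and the lower barrier is the cyclopropyl member's.

The phenoxy member's barrier stands at 36.8 kcal/mol and the cyclopropyl member's at 30.6 kcal/mol at ωB97M-V/def2-TZVP; the cyclopropyl member's is the lower by 6.2 kcal/mol.

With the change of level the phenoxy member's barrier moves by -0.6 kcal/mol and the cyclopropyl member's by -0.6 kcal/mol: taken as the cyclopropyl member's barrier less the phenoxy member's, the gap is -6.2 kcal/mol before the change and after, the same to the tenth.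

For the 196 pairs counted in this class, which 185 reactions make up, a barrier's move has a median size of 0.6 kcal/mol, a gap's move one of 0.2 kcal/mol, and eight of ten gaps move by no more than 0.5 kcal/mol; counted over the 126 pairs whose gap is called at M06-2X/def2-TZVP: the same order at ωB97M-V/def2-TZVP in 118, the other order in none, too close to call in 8; this pair is among those counted.

Turning to a further pair of the class, carry the gap over from M06-2X/def2-TZVP to ωB97M-V/def2-TZVP unchanged and allow 0.5 kcal/mol, which covers eight cases of ten; a single barrier is another matter: its median move, 0.6 kcal/mol, is at least twice the gap's, 0.2 kcal/mol; none of these numbers says how accurate either level is.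

The gap of this pair moves by 0.0 kcal/mol, which lies within the 0.5 kcal/mol that covers eight cases of ten; the pair's order holds: the cyclopropyl member has the lower barrier at M06-2X/def2-TZVP and at ωB97M-V/def2-TZVP.

How often such an estimate holds was counted on some computed cases of the class; for further cases it may hold less often.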